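`C[C:8]#[N+:9][S-:4].C1C[C:3](=[O:7])C1`

A methyl group sits on C8 of one molecule, and the carbonyl carbon C3 of the other belongs to a four-membered carbon ring. The drawn step is `C[C:8]#[N+:9][S-:4].C1C[C:3](=[O:7])C1>>C[C:8]1=[N:9][S:4][C:3]2(CCC2)[O:7]1`.

The step drawn here, read from left to right, is a 1,3-dipolar cycloaddition of a nitrile sulfide to a carbonyl group.

On the left stand two molecules. One, `C[C:8]#[N+:9][S-:4]`, is a chain of C8, N9 and S4, with a triple bond at C8-N9, a positive charge on N9 and a negative charge on S4. The other, `[O:7]=[C:3]1CCC1`, is cyclobutanone, with a double bond at O7-C3. On the right stands one molecule, `C[C:8]1=[N:9][S:4][C:3]2(CCC2)[O:7]1`, which holds a five-membered ring of C8, N9, S4, C3 and O7. Two bonds form: C8-O7 joins the carbon of the chain to the carbonyl oxygen, and S4-C3 joins the sulfur to the carbonyl carbon. C8-N9 drops to a double bond, and O7-C3 drops to a single bond. Both formal charges are gone on the product side. C3 becomes the spiro atom shared by the new ring and the four-membered ring.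

A reaction energy here is the product side's energy less the reactant side's, taken between the separate, relaxed molecules of the two sides; a single level serves throughout, B3LYP-D3(BJ)/def2-SVP in the gas phase, for geometries and harmonic frequencies too; throughout this class two molecules become one; free energies are for ideal gases at 298.15 K, each species at 1 atm. This step has an electronic reaction energy of -30.8 kcal/mol; in free energy it stands at -13.7 kcal/mol: a correction of +17.1 kcal/mol. The entropy term alone comes to +14.5 kcal/mol: the product is one molecule where two moved and turned freely, and that motion is now vibration; beside the entropy term stands +2.6 kcal/mol of zero-point energy and thermal enthalpy. Leaving the class aside and counting all 22,021 computed steps in which two molecules become one, none larger than 28 non-hydrogen atoms, the corrections centre on a median of +18.1 kcal/mol, with four in five between +16.1 kcal/mol and +19.7 kcal/mol; without a class to go by, the estimate is the electronic reaction energy plus 18.1 kcal/mol, give or take 2.0 kcal/mol. The margin is too narrow for some kinds of joining, though, whose correction is only about 15 kcal/mol. +17.1 kcal/mol is the median correction of 63 counted steps of this one class; four in five of them lie from +15.7 kcal/mol to +18.1 kcal/mol; this step lies inside that range. The reaction energy in free energy of a further step of this class is estimated by its electronic reaction energy plus 17.1 kcal/mol, the margin being 1.4 kcal/mol, that range's farthest reach from its median; both margins are on the correction between the two kinds of energy, neither on the level's own error. This step by the coarser rule: -12.7 kcal/mol, against -13.7 kcal/mol from the calculation, a gap of 1.0 kcal/mol, inside that rule's margin of 2.0 kcal/mol. With the class's median, -30.8 kcal/mol plus 17.1 kcal/mol, the estimate for this step, -13.7 kcal/mol, meets the computed value to the tenth; the nearer estimate is the class's. On the same geometries the more reliable ωB97M-V/def2-TZVP gives this step an electronic reaction energy of -37.8 kcal/mol.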